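`C(F)(F)(c1cc(CN([C@H:3](c2cncnc2)[c:7]2[n:2]([n:8]nn2)-[c:1]2[cH:6]ccc[c:4]2[CH3:5])C2CC2)ccc1F)F`
`[CH3:20][c:14]1ccc[cH:15][c:21]1-[n:16]1[c:12]2[cH:11]cccc2c(=O)n[c:18]1[CH:13]([CH3:19])C`

The moving part is a single bond from a ring nitrogen to a benzene ring carbon, N2-C1 in `C(F)(F)(c1cc(CN([C@H:3](c2cncnc2)[c:7]2[n:2]([n:8]nn2)-[c:1]2[cH:6]ccc[c:4]2[CH3:5])C2CC2)ccc1F)F` (compound P) and N16-C21 in `[CH3:20][c:14]1ccc[cH:15][c:21]1-[n:16]1[c:12]2[cH:11]cccc2c(=O)n[c:18]1[CH:13]([CH3:19])C` (compound Q). Each shows a biaryl-type turn through the plane. The carbon end of the axis looks alike in the two drawings: each benzene ring carries a methyl group at one neighbouring position, and all its other positions hold hydrogen. OrbMol v2 (a neural network potential) gave both energies and geometries. The nitrogen end is where the two part. N2 belongs to a five-membered tetrazole ring, whereas N16 belongs to a six-membered ring that holds a carbonyl group and is fused to a second benzene ring.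

Of the four atoms beside the axis of compound P, N8 is bare, C7 bears a branched alkyl carbon, C6 bears a hydrogen and C4 bears a methyl group. The branched carbon on C7 holds a hydrogen, a pyrimidine ring and an amine nitrogen, and that nitrogen also holds a cyclopropyl ring and a benzyl group with fluorine and trifluoromethyl substituents. In the flat form of compound P C7 lines up with C6, and N8 with C4. Gas-phase electronic energy is meant, measured from the starting minimum. The passage takes a climb of 6.8 kcal/mol to the saddle point for compound P. A single starting conformer stands behind each barrier. The twist about N2-C1 of compound P goes from about 75° at the outset to 1° at the top and to about 70° at the finish. At the top the dihedral angle C7-N2-C1-C4 of compound P comes to 179°. Where C7 of compound P passes C6, the nearest approach is H3···H6 at 1.88 Å, and where N8 of compound P passes C4, N8···H5 closes to 2.50 Å at the top. N2-C1 of compound P moves from 1.43 Å through 1.44 Å at the top to 1.43 Å. At the outset the angle N2-C1-C4 of compound P is 119°, at the top 122°, at the finish 120°. The end of compound P lies at 0.1 kcal/mol against the start, which counts as level. The potential mimics ωB97M-V/def2-TZVPD.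

Around N16-C21 of compound Q, C14 bears a methyl group, C15 bears a hydrogen, C18 bears a branched alkyl carbon and C12 belongs to a fused ring. C13 is the centre of an isopropyl group on C18, with H13 on it and C19 as one of its methyl carbons, and the fused benzene ring places H11 on the carbon next to C12. Going through the plane brings C18 of compound Q past C15 and C12 past C14. This passage carries a barrier of 30.3 kcal/mol for compound Q. The twist about N16-C21 of compound Q is about 90° at the outset, 20° at the top and about 85° at the finish. At the top the torsion angle C18-N16-C21-C14 of compound Q comes to -164°. Where C18 of compound Q passes C15, the nearest approach is H13···H15 at 2.02 Å, and on the edge where C12 of compound Q faces C14, the closest contact at the top is H11···H20 at 2.23 Å. N16-C21 of compound Q stays at 1.44 Å throughout. A turn about C18-C13 of compound Q comes with the motion, and at the top the torsion angle N16-C18-C13-C19 of compound Q comes to -131°. Each molecule has a single located saddle point here, and more may exist. The end minus the start of compound Q comes to 0.0 kcal/mol, and the two count as level. Compound Q has the higher barrier, 23.5 kcal/mol above that of compound P. The comparison sets a tetrazole ring against a fused ring system at the nitrogen end of the axis, each with its own substituents further out. These are different molecules, so a gap in barrier need not come from the axis alone.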